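`N#C[S@:2]([S:5][CH3:1])=[O:3]>>[CH2:1]=[S:5].N#C[S:2][OH:3]`

`N#CC[S@:2]([S:5][CH3:1])=[O:3]>>[CH2:1]=[S:5].N#CC[S:2][OH:3]`

As drawn, from left to right, either reaction is a syn elimination of a thiosulfinate over five centres, giving a thiocarbonyl compound and a sulfenic acid.

One thing differs between the two structures: the group on S2. The cyano member has a cyano group bonded straight to S2 through its carbon; the cyanomethyl member has a methylene carbon between S2 and the same cyano group. Everything else is shared. Each reactant has S2 double-bonded to O3 and singly bonded to S5, and S5 carries the methyl carbon C1, with H1 as one of its hydrogens. S2 is a reacting atom, and the varied group sits directly on it in both members; no bond inside that group changes. The reacting atoms are C1, H1, O3, S2 and S5, a ring of five at the transition state. H1-C1 breaks, H1-O3 forms, S5-S2 breaks. C1-S5 rises to a double bond and S2-O3 drops to a single bond. Products: thioformaldehyde from C1 and S5, and a sulfenic acid with the group on S2, bonded to O3, which now bears the former H1.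

The two barriers have the same kind of zero: the reactant at its lowest located minimum; each structure is the one optimised in the gas phase, with the solvent model added by a single-point calculation; gaps of 1.0 kcal/mol or less are left uncalled; the kind of energy and the level stay the same throughout: electronic energy, at B3LYP-D3(BJ)/def2-SVP.

In the gas phase the calculation gives 15.8 kcal/mol for the cyano member and 18.9 kcal/mol for the cyanomethyl member: the two lie 3.1 kcal/mol apart, and the cyano member has the lower barrier.

The barriers in a conductor-like polarizable continuum model of toluene are 16.3 kcal/mol for the cyano member and 19.4 kcal/mol for the cyanomethyl member; the cyano member's is the lower by 3.1 kcal/mol.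

The barriers move by +0.5 kcal/mol for the cyano member and by +0.5 kcal/mol for the cyanomethyl member between the gas phase and the conductor-like model of toluene; the gap, the cyanomethyl member's barrier less the cyano member's, stays at +3.1 kcal/mol: unchanged to the tenth.

Taking the counted pairs of the class together, 79 pairs of 61 reactions, a barrier's move has a median size of 0.5 kcal/mol, a gap's move one of 0.2 kcal/mol, and eight of ten gaps move by no more than 0.4 kcal/mol; counted over the 40 pairs whose gap is called in the gas phase: the same order in the conductor-like model of toluene in 36, the other order in none, too close to call in 4; this pair is one of those counted.

With a further pair of the class in view, the estimate of the gap in the conductor-like model of toluene is the gap in the gas phase, to within 0.4 kcal/mol in eight cases of ten; the barriers themselves move at least twice as far: 0.5 kcal/mol in the median against 0.2 kcal/mol; what is counted is what the change of medium does to a pair's gap, not the error of the continuum model.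

This pair's own move of the gap, 0.0 kcal/mol, lies within the 0.4 kcal/mol that covers eight cases of ten; the pair's order holds: the cyano member has the lower barrier in the gas phase and in the conductor-like model of toluene.

How often such an estimate holds was counted on some computed cases of the class; for further cases it may hold less often.

The def2-SVP basis is too small for the bonds of oxidised sulfur. Outside that comparison, on the same geometries, the more reliable ωB97M-V/def2-TZVP gives gas-phase barriers of 28.7 kcal/mol for the cyano member and 29.5 kcal/mol for the cyanomethyl member. By those values the two barriers are too close to rank. In toluene, by the same solvent shifts as above, they become 29.2 kcal/mol for the cyano member and 30.0 kcal/mol for the cyanomethyl member, so there the two barriers are too close to rank.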